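The bonds to be made and broken are read from the labelled reaction `C[CH2:1][CH:7](N)[N:3]=[CH2:9]>>N[CH:7]=[N+:3]=[CH-:9].C[CH3:1]`. The steps of its class are taken from two public data sets and computed anew: those in which the same pattern of bonds between the same elements forms, breaks and changes in order. One bond forms, C1-H9, and two break, C9-H9 and C7-C1. The reactant, `[CH2:9]=[N:3][CH:7](N)[CH2:1]C`, is one open-chain imine. Its imine nitrogen N3 carries a double bond to the terminal carbon C9, and C7-N3 is a single bond as drawn. C9 bears two hydrogens, and one of them is H9. C7 is a saturated carbon with four different neighbours: a hydrogen, an amino group, N3 and C1. C1 is the methylene carbon of an ethyl group, and it bears two hydrogens and a methyl group besides its bond to C7. The four atoms C1, C7, N3 and C9 therefore form an unbranched chain, with the migrating hydrogen H9 on one end of it. In this step H9 leaves C9 and arrives at C1, the other end of the chain, while the chain itself is cut at C7-C1. C7-N3 rises to a double bond in the same step. The amino group, the hydrogen on C7 and the methyl group keep their bonds, and the imine double bond is drawn on both sides of the arrow. One molecule gives two. C1 now bears the former H9 in ethane, `CC`. The other product, `[CH-:9]=[N+:3]=[CH:7]N`, has a new double bond at C7-N3, which leaves N3 with two double bonds and a formal positive charge, and C9 with a single hydrogen and a formal negative charge. Counted from the minimum at the reactant end of the path: electronic energies, gas phase, geometries from B3LYP-D3(BJ)/def2-SVP throughout. The barrier of this step: 77.2 kcal/mol at M06-2X/def2-TZVP; 76.8 kcal/mol at ωB97M-V/def2-TZVP; the move, -0.4 kcal/mol. The 48 steps of its class computed alike show +0.3 kcal/mol in the median for that change, eight of ten between -0.4 kcal/mol and +1.1 kcal/mol: this step lies at the lower edge of that span. A small median move, +0.3 kcal/mol: what counts on a next step of this class computed alike is the allowance, 0.8 kcal/mol around the barrier at M06-2X/def2-TZVP with the median added: it held in eight of ten or more of these steps. On this step itself 77.2 kcal/mol with the median added gives 77.5 kcal/mol, 0.7 kcal/mol from the 76.8 kcal/mol at ωB97M-V/def2-TZVP: within that allowance; without the median added the miss is 0.4 kcal/mol; this step is one of the 48 steps counted.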